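Before any number, look at the two molecules on the board: `N[O:6][CH:7]=O` and `CC[C:7](=O)[O:6]N`, each meeting carbon monoxide, `[C-:9]#[O+:5]`. What do they share? In both, C7 is a carbonyl carbon bonded to O6, and O6 carries an amino group. What differs? The third group on C7: the hydrogen member has a hydrogen there, the ethyl member an ethyl group. That is the one change, and it stands directly on an atom that gains one bond and loses another. Which bonds are those? C9 of carbon monoxide makes a new bond to C7, C9-O6 forms, and C7-O6 breaks. Two bonds form and one breaks, so C9 ends up between C7 and O6.

What would you forecast from the drawing alone? The forecaster reasoned that an ethyl group would push electron density into C7 and make it a poorer target for carbon monoxide. A hydrogen would give no such donation and would leave the way open. The forecaster also expected the ethyl group to stand in the path of the incoming carbon. The forecaster concluded that the hydrogen member should have the lower barrier, and it expected a definite gap in that direction.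

So what does the change do to the barrier? The level is ωB97M-V/def2-TZVP//B3LYP-D3(BJ)/def2-SVP in the gas phase and the energies are given in electronic energy, unless something else is named; a barrier is counted from the complex of the two partners. In the calculation, the barrier in electronic energy above the complex of the two partners at ωB97M-V/def2-TZVP//B3LYP-D3(BJ)/def2-SVP in the gas phase of the ethyl member lies 1.1 kcal/mol below that of the hydrogen member. The blind forecast that the hydrogen member would have the lower barrier does not hold: the barrier in electronic energy above the complex of the two partners at ωB97M-V/def2-TZVP//B3LYP-D3(BJ)/def2-SVP in the gas phase for the ethyl member, 56.8 kcal/mol, is lower than that for the hydrogen member, 57.9 kcal/mol. On the size of the gap, the blind forecast of 3.0 kcal/mol for the gap by which the hydrogen member would lie below the other, both barriers taken in electronic energy above the complex of the two partners at ωB97M-V/def2-TZVP//B3LYP-D3(BJ)/def2-SVP in the gas phase, came out 4.1 kcal/mol too large.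

Now take the two transition states, one bond at a time. Bond orders are Wiberg bond orders in the IAO basis and charges are IAO charges, at B3LYP-D3(BJ)/def2-SVP. The group stands on C7. The bond to ask about is the one joining C7 to C9. C9-C7 at the transition state of the hydrogen member, 1.56 Å, and C7-C9 at the transition state of the ethyl member, 1.57 Å, are about the same. Then comes the bond that C7 must give up: C7-O6 at the transition state of the hydrogen member, 1.76 Å, and that bond at the transition state of the ethyl member, 1.78 Å, are about the same. And the bond that carries O6 over to C9? C9-O6 at the transition state of the hydrogen member, 1.92 Å, and that bond at the transition state of the ethyl member, 1.93 Å, are about the same.

How do the three bonds rank within each member? C9-C7 is further along than C7-O6 at the transition state of the hydrogen member, and C7-O6 is further along than C9-O6 at the transition state of the hydrogen member. Now the ethyl member: at the transition state of the ethyl member, C7-O6 is less advanced than C7-C9, and at the transition state of the ethyl member, C7-O6 is further along than C9-O6. Where on the path do these structures sit? The transition state is late in both members.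

What about the charges on the reacting atoms? At C7, where the group stands, the charge on C7 at the transition state of the hydrogen member, 0.26 e, is more negative than that at the transition state of the ethyl member, 0.40 e. The two remaining atoms are C9 and O6: the charge on C9 at the transition state of the hydrogen member, 0.41 e, and that at the transition state of the ethyl member, 0.39 e, are about the same, and the charge on O6 at the transition state of the hydrogen member, -0.33 e, and that at the transition state of the ethyl member, -0.34 e, are about the same.

Where does the step end, once you follow it past the saddle point? Computed from one end of the path to the other, the reaction energy in electronic energy between the minima at the two ends of the path at ωB97M-V/def2-TZVP//B3LYP-D3(BJ)/def2-SVP in the gas phase for the ethyl member, 4.0 kcal/mol, is lower than that for the hydrogen member, 12.8 kcal/mol.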